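The question: for the step `[CH:1]#[N+:2][NH-:8].c1cncc(C[C:5]#[CH:3])c1>>c1cncc(C[c:5]2[cH:1][n:2][nH:8][cH:3]2)c1`, with the geometries kept as optimised at one level of theory, what barrier and what reaction energy does each level give, and how far does each barrier stand from the barrier at the level of the optimisation?

In `[CH:1]#[N+:2][NH-:8]`, C1 carries one hydrogen and a triple bond to N2, N2 bears the formal positive charge, and N8 carries one hydrogen and the formal negative charge. In `c1cncc(C[C:5]#[CH:3])c1`, C3 is the alkyne end with its hydrogen, and C5 carries a methylene group that links the alkyne to a pyridine ring. Two bonds form, C1-C5 and N8-C3, and `c1cncc(C[c:5]2[cH:1][n:2][nH:8][cH:3]2)c1` keeps the pyridine ring and the methylene link on C5. As drawn, from left to right, this step is a 1,3-dipolar cycloaddition of a nitrile imine to an alkyne. At the saddle point the reacting atoms form a ring of five atoms. That saddle point and the minima on both sides were optimised at B3LYP-D3(BJ)/def2-SVP, and every other level is a single point on those geometries. What barrier does each level give, and how far does each stand from the barrier at the level of the optimisation?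

Unless the sentence names something else, read every energy as electronic energy at B3LYP-D3(BJ)/def2-SVP in the gas phase and every barrier as measured from the separated molecules. The level of the optimisation itself provides a barrier of 5.6 kcal/mol above the separated molecules, in electronic energy at B3LYP-D3(BJ)/def2-SVP in the gas phase. Keeping the basis set of the optimisation, the first single point gives a barrier of 11.5 kcal/mol above the separated molecules, in electronic energy at B3LYP/def2-SVP//B3LYP-D3(BJ)/def2-SVP in the gas phase. A second functional comes next, with a barrier of 9.8 kcal/mol above the separated molecules, in electronic energy at M06-2X/def2-TZVP//B3LYP-D3(BJ)/def2-SVP in the gas phase. A third one yields a barrier of 8.6 kcal/mol above the separated molecules, in electronic energy at ωB97M-V/def2-TZVP//B3LYP-D3(BJ)/def2-SVP in the gas phase. The last two levels share a functional and differ in basis set: the first of this pair gives a barrier of 8.1 kcal/mol above the separated molecules, in electronic energy at ωB97X-D/def2-SVP//B3LYP-D3(BJ)/def2-SVP in the gas phase. The second of the pair gives a barrier of 10.6 kcal/mol above the separated molecules, in electronic energy at ωB97X-D/def2-TZVP//B3LYP-D3(BJ)/def2-SVP in the gas phase.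

What does the whole step release between the two sides? The level of the optimisation has a reaction energy that comes to -110.1 kcal/mol between the separate, relaxed molecules of the two sides, in electronic energy at B3LYP-D3(BJ)/def2-SVP in the gas phase. The first single point has a reaction energy that comes to -104.8 kcal/mol between the separate, relaxed molecules of the two sides, in electronic energy at B3LYP/def2-SVP//B3LYP-D3(BJ)/def2-SVP in the gas phase. The second and third functionals have a reaction energy that comes to -107.7 kcal/mol between the separate, relaxed molecules of the two sides, in electronic energy at M06-2X/def2-TZVP//B3LYP-D3(BJ)/def2-SVP in the gas phase and a reaction energy that comes to -110.9 kcal/mol between the separate, relaxed molecules of the two sides, in electronic energy at ωB97M-V/def2-TZVP//B3LYP-D3(BJ)/def2-SVP in the gas phase. The closing pair has a reaction energy that comes to -118.8 kcal/mol between the separate, relaxed molecules of the two sides, in electronic energy at ωB97X-D/def2-SVP//B3LYP-D3(BJ)/def2-SVP in the gas phase and a reaction energy that comes to -110.5 kcal/mol between the separate, relaxed molecules of the two sides, in electronic energy at ωB97X-D/def2-TZVP//B3LYP-D3(BJ)/def2-SVP in the gas phase.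

Now the shifts of the barrier, level by level in the same order. Beginning with the single point on the same basis set, with B3LYP-D3(BJ)/def2-SVP as the reference, B3LYP/def2-SVP//B3LYP-D3(BJ)/def2-SVP gives a barrier, counted from the separated molecules, that is 5.9 kcal/mol higher, in electronic energy in the gas phase. For the second functional, with B3LYP-D3(BJ)/def2-SVP as the reference, M06-2X/def2-TZVP//B3LYP-D3(BJ)/def2-SVP gives a barrier, counted from the separated molecules, that is 4.2 kcal/mol higher, in electronic energy in the gas phase. For the third, with B3LYP-D3(BJ)/def2-SVP as the reference, ωB97M-V/def2-TZVP//B3LYP-D3(BJ)/def2-SVP gives a barrier, counted from the separated molecules, that is 3.0 kcal/mol higher, in electronic energy in the gas phase. Turning to the closing pair, with B3LYP-D3(BJ)/def2-SVP as the reference, ωB97X-D/def2-SVP//B3LYP-D3(BJ)/def2-SVP gives a barrier, counted from the separated molecules, that is 2.5 kcal/mol higher, in electronic energy in the gas phase. Finally, with B3LYP-D3(BJ)/def2-SVP as the reference, ωB97X-D/def2-TZVP//B3LYP-D3(BJ)/def2-SVP gives a barrier, counted from the separated molecules, that is 5.0 kcal/mol higher, in electronic energy in the gas phase.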